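`N#Cc1cccc([C:4]#[N+:6][O-:8])c1.CS[C:5]#[C:3]C`

Let us start with the ring of atoms in which the bonds change, five of them on the board: C4, N6 and O8 from one molecule, C5 and C3 from the other. Here is the reaction as we draw it: `N#Cc1cccc([C:4]#[N+:6][O-:8])c1.CS[C:5]#[C:3]C>>CS[c:5]1[c:4](-c2cccc(C#N)c2)[n:6][o:8][c:3]1C`.

Take the left side. C4 carries a benzene ring with a cyano group at its meta position, and C4 is joined to N6 by a triple bond. N6 bears a formal positive charge, O8 bears a formal negative charge, and N6-O8 is drawn as a single bond. In the other molecule C5 and C3 are joined by a triple bond; C5 carries the methylthio group and C3 a methyl group.

Now the right side. Two bonds form, C4-C5 and O8-C3, so the five atoms close into a ring that also holds N6-O8. The drawing there has no formal charges, and the benzene ring, the methylthio group and the methyl group stay on C4, C5 and C3.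

The step drawn here, read from left to right, is a 1,3-dipolar cycloaddition of a nitrile oxide to an alkyne.

Let us fix our terms on the corner of the board before we follow the path. For all that comes, unless something else is named, barriers are counted from the complex of the two partners and given in electronic energy, in the gas phase, at B3LYP-D3(BJ)/def2-SVP. By bond order is meant the Wiberg bond order in the IAO basis.

The atoms to watch are C4 and C5, and O8 and C3. Once 3% of the stretch of the path in which the bonds change lies behind, the electronic energy at B3LYP-D3(BJ)/def2-SVP in the gas phase has come to 16.1 kcal/mol above the complex of the two partners; C4-C5 measures 2.55 Å (bond order 0.07), O8-C3 measures 2.50 Å (0.07).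

Where does the transition state lie? The transition state lies at 24% of the stretch of the path in which the bonds change.

How high does it stand? The calculation gives a 20.1 kcal/mol barrier in electronic energy above the complex of the two partners at B3LYP-D3(BJ)/def2-SVP in the gas phase. Beside it stands a 21.2 kcal/mol barrier in electronic energy above the complex of the two partners at ωB97M-V/def2-TZVP//B3LYP-D3(BJ)/def2-SVP in the gas phase.

How far have C4-C5 and O8-C3 come at that point? At the transition state the two forming bonds stand, on average, at 19% of their change in bond order; under 40% counts as early and over 60% as late, so it is early; the per cent of the stretch measures something else, the place on the way.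

Along the path the bonds change in one stage.

We return to the same two pairs of atoms, C4 with C5 and O8 with C3, and read their distances once more. Once 97% of the stretch of the path in which the bonds change lies behind, the electronic energy at B3LYP-D3(BJ)/def2-SVP in the gas phase has come to 51.8 kcal/mol below the complex of the two partners; C4-C5 measures 1.51 Å (bond order 1.14), O8-C3 measures 1.44 Å (1.04).

At 97% of that stretch the path is not yet at its end: the energy there lies 20.8 kcal/mol above the minimum at the product end of the path. For the step as a whole we have a reaction energy that comes to -72.6 kcal/mol in electronic energy between the minima at the two ends of the path at B3LYP-D3(BJ)/def2-SVP in the gas phase.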